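`CS[C:4](=[S:5])[O:7][CH2:1][CH2:9]c1ccc(C#N)cc1>>CS[C:4]([SH:5])=[O:7].N#Cc1ccc([CH:9]=[CH2:1])cc1`

`CS[C:4](=[S:5])[O:7][CH2:1][CH2:9]CC#N>>CS[C:4]([SH:5])=[O:7].N#CC[CH:9]=[CH2:1]`

As drawn, from left to right, either reaction is a Chugaev elimination.

Both reactions share one reacting core. C4 is a thiocarbonyl carbon: it carries a methylsulfanyl group, a double bond to S5 and a single bond to O7. O7 is bonded to the methylene carbon C1, and C1 is bonded to C9, which bears H9. In both members the H9-S5 bond forms, the H9-C9 bond breaks and the C1-O7 bond breaks. The C9-C1 bond rises to a double bond, the O7-C4 bond rises to a double bond and the C4-S5 bond drops to a single bond. At the transition state the reacting atoms form a ring of six atoms. The one group that is changed sits directly on C9, the atom that gives up H9. In the 4-cyanophenyl member that group is a benzene ring, bonded to C9 through one ring carbon and bearing a cyano group at the para position. In the cyanomethyl member it is a methylene carbon bearing a cyano group. Both members give the same sulfur-containing product, `CS[C:4](=[O:7])[SH:5]`, in which C4 carries the methylsulfanyl group, a double bond to O7 and a single bond to S5, and the former H9 sits on S5. The second product is an alkene with its double bond between C9 and C1: `C=Cc1ccc(C#N)cc1` from the 4-cyanophenyl member and `C=CCC#N` from the cyanomethyl member.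

For either member a barrier is the height above the reactant at its lowest located minimum; no structure is optimised anew in the solvent model: the geometries are the gas-phase ones; two barriers that lie 1.0 kcal/mol or less apart count as too close to call; electronic energy and the level B3LYP-D3(BJ)/def2-SVP apply to every barrier here.

For the 4-cyanophenyl member the barrier in the gas phase is 37.4 kcal/mol, for the cyanomethyl member it is 41.0 kcal/mol: the two lie 3.6 kcal/mol apart, and the 4-cyanophenyl member has the lower barrier.

The 4-cyanophenyl member comes to a barrier of 36.1 kcal/mol in a conductor-like polarizable continuum model of acetonitrile, the cyanomethyl member to one of 40.0 kcal/mol; the gap is 3.9 kcal/mol, and the lower barrier is the 4-cyanophenyl member's.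

Between the gas phase and the conductor-like model of acetonitrile the two barriers move by -1.3 kcal/mol (the 4-cyanophenyl member) and -1.0 kcal/mol (the cyanomethyl member); the cyanomethyl member's barrier less the 4-cyanophenyl member's makes a gap of +3.6 kcal/mol before the change and of +3.9 kcal/mol after, a move of 0.3 kcal/mol.

Across 117 counted pairs of 137 reactions in this class, a gap moves by 0.6 kcal/mol in the median where a barrier moves by 1.6 kcal/mol (sizes alone), and by 1.4 kcal/mol or less in eight pairs of ten; the order that is called in the gas phase, in 85 pairs, stands in the conductor-like model of acetonitrile in 73, is turned round in none and is too close to call in 12; the count takes in this pair too.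

Should a further pair of this class come up, the estimate of the gap in the conductor-like model of acetonitrile is the gap in the gas phase, to within 1.4 kcal/mol in eight cases of ten; the barriers themselves move at least twice as far: 1.6 kcal/mol in the median against 0.6 kcal/mol; none of these numbers says how accurate the continuum model is.

For this pair the gap's move is 0.3 kcal/mol: within the 1.4 kcal/mol that covers eight cases of ten; and the order stands: the lower barrier is the 4-cyanophenyl member's in the gas phase and in the conductor-like model of acetonitrile.

How often such an estimate holds was counted on some computed cases of the class; for further cases it may hold less often.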